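The forecaster could see the drawn structures and which bonds change; it could see no computed number. The step as drawn is `c1c(cccc1)/[C:1]([O:9][CH2:6][CH:4]=[CH2:7])=[CH:5]\c1nn2c([nH]c(cc2=O)C)n1>>[C@H:5](c1nc2[nH]c(C)cc(n2n1)=O)([CH2:7][CH:4]=[CH2:6])[C:1](=[O:9])c1ccccc1`. The drawing shows a Claisen shift of an allyl enol ether. In the reactant, C1 bears a phenyl group and O9, and it is joined by a double bond to C5, which carries the fused ring system. O9 carries the allyl chain, with C6 bonded to oxygen and the double bond between C4 and C7. C7-C5 forms and C6-O9 breaks. C1-C5 becomes a single bond and O9-C1 becomes double. C4-C6 becomes double and C7-C4 becomes a single bond. In the product, C1 is a ketone carbon, and C5 bears the allyl group, the benzoyl group and the fused ring system.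

The forecaster expected the barrier to reflect the stretching of a carbon-oxygen sigma bond. The phenyl group on C1 was expected to stabilise the developing oxa-allyl fragment and the polarised transition state. The emerging benzoyl unit should add driving force. Conjugation of the fused ring with the enol ether double bond should stabilise the reactant. The forecaster reasoned that this conjugation would be partly lost at the transition state, and it judged that this loss would offset part of the gain. The forecaster also thought that the ring could delocalise charge at C5, and it reasoned that this would favour a more polar transition state. The unsubstituted allyl part should offer little stabilisation of any cationic character. On balance the forecaster expected the substituents to lower the barrier somewhat from that of the unsubstituted parent.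

For the geometry, the forecaster pictured a loose, dissociative transition state with bond breaking ahead of bond making. The stabilised oxa-allyl fragment should push this further. C6-O9 should thus be stretched, and the forming C7-C5 bond should remain long.

Energies and geometries were produced by the neural network potential OrbMol v2. Throughout, counting starts at the minimum on the reactant side, in gas-phase electronic energy. In the calculation the step comes with a -16.5 kcal/mol reaction energy from start to end of the path. To form the product, the reactant has to clear a barrier that comes to 29.6 kcal/mol. The blind guess of 26.0 kcal/mol for the barrier lies 3.6 kcal/mol under the calculated value. The path was traced from a single starting conformer.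

Next come the bonds themselves. GFN2-xTB provided the bond orders, of Wiberg's kind. On the enol side the calculation finds a bond order of 1.38 for C1-C5 at the saddle and a bond order of 1.37 for O9-C1. On the allyl side stand a bond order of 1.37 for C4-C6 and a bond order of 1.55 for C7-C4. The two bonds that form and break come to a bond order of 0.32 for C7-C5 and a bond order of 0.45 for C6-O9.

The distances complete the structure. The product has C7-C5 at 1.54 Å at the end of the path, set beside C7-C5 at 2.23 Å at the transition state. The forecast of 2.35 Å for C7-C5 is 0.12 Å longer than the calculated value. For the bond that breaks, the reactant has C6-O9 measuring 1.43 Å in the path's first minimum, set beside a C6-O9 length of 1.89 Å at the saddle point. The guess of 2.05 Å for C6-O9 is 0.16 Å longer than the calculated value. The potential was trained to match ωB97M-V in def2-TZVPD. The energy of the saddle point was lowered by three tenths of a kcal/mol, to agree with DFT on like steps.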